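`C[C:9](=O)[C:3]1(C2OCCO2)[CH:2]=[CH:1][CH:8]=[CH:6]1`

Start with what the drawing can be trusted for. The ring of the reactant holds five carbons. One of them, C3, carries two groups: an acetyl group, attached through its carbonyl carbon C9, and a dioxolanyl group. The two ring neighbours of C3 are C2 and C6, and each of them bears one hydrogen. C2 is double-bonded to C1, C6 is double-bonded to C8, and C1 and C8 are joined by a single bond. The reaction as drawn is `C[C:9](=O)[C:3]1(C2OCCO2)[CH:2]=[CH:1][CH:8]=[CH:6]1>>C[C:9](=O)[C@H:2]1[C:3](C2OCCO2)=[CH:6][CH:8]=[CH:1]1`. As drawn, from left to right, this step is a [1,5]-sigmatropic shift of an acyl group around a cyclopentadiene ring. C9-C3 breaks and C9-C2 forms, while the dioxolanyl group stays on C3 and C2 ends up with the acetyl group and its hydrogen. C3-C6 and C1-C8 each rise to a double bond, and C2-C1 and C8-C6 each drop to a single bond.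

What should happen between these two drawings? The forecaster pictured C9 bridging C2 and C3 at the transition state with both bonds stretched to a like length. The forecaster argued that this bridging would lower the barrier below what an alkyl group would need. The forecaster reasoned that C9 would keep partial bonding to both ring carbons throughout, so the two bonds should change together. The forecaster judged that the symmetric bridging would place the transition state centrally. It expected a single concerted passage with no intermediate.

Now the path itself, taken from the reactant end. Here the level is B3LYP-D3(BJ)/def2-SVP in the gas phase, energies are told in electronic energy and a barrier is measured from the minimum at the reactant end of the path, save where something else is named. Bond orders are Wiberg bond orders in the IAO basis. Where do C9-C2 and C9-C3 stand near the start of the stretch? 2% into the stretch of the path in which the bonds change, the electronic energy at B3LYP-D3(BJ)/def2-SVP in the gas phase stands at 5.4 kcal/mol above the minimum at the reactant end of the path; C9-C2 is 2.26 Å long (bond order 0.08), C9-C3 is 1.59 Å long (0.85).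

Where does the transition state lie? The transition state is reached at 50% of the stretch of the path in which the bonds change. What do C9-C2 and C9-C3 measure at that point? 50% into the stretch of the path in which the bonds change, the electronic energy at B3LYP-D3(BJ)/def2-SVP in the gas phase stands at 19.8 kcal/mol above the minimum at the reactant end of the path; C9-C2 is 1.91 Å long (bond order 0.43), C9-C3 is 1.92 Å long (0.42). On the place of the transition state, the blind forecast that the transition state would be central holds: at the transition state the two forming and breaking bonds stand, on average, at 50% of their change in bond order; under 40% counts as early and over 60% as late, so it is central; the per cent of the stretch measures something else, the place on the way.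

How high is the climb to that point? The calculation gives a barrier that comes to 22.1 kcal/mol in electronic energy above the minimum at the reactant end of the path at ωB97M-V/def2-TZVP//B3LYP-D3(BJ)/def2-SVP in the gas phase. Beside it stands a barrier that comes to 19.8 kcal/mol in electronic energy above the minimum at the reactant end of the path at B3LYP-D3(BJ)/def2-SVP in the gas phase. The blind forecast of 23.0 kcal/mol for the barrier in electronic energy above the minimum at the reactant end of the path at B3LYP-D3(BJ)/def2-SVP in the gas phase lies 3.2 kcal/mol over the calculated value.

Do C9-C2 and C9-C3 change in step? C9-C2 reaches half of its change at 53% of the stretch of the path in which the bonds change, and C9-C3 reaches half of its change at 48% of that stretch. The blind forecast that the two bonds would change together along the path is left without a verdict here. The forecast that the path would run in one stage holds: along the path the bonds change in one stage.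

What is left of C9-C3 towards the far side of the stretch, and what has become of C9-C2? 98% into the stretch of the path in which the bonds change, the electronic energy at B3LYP-D3(BJ)/def2-SVP in the gas phase stands at 4.8 kcal/mol above the minimum at the reactant end of the path; C9-C2 is 1.57 Å long (bond order 0.87), C9-C3 is 2.26 Å long (0.07). The path goes on beyond the point at 98% of that stretch: the energy there is still 5.9 kcal/mol above the minimum at the product end of the path. The step has a -1.1 kcal/mol reaction energy in electronic energy between the minima at the two ends of the path at B3LYP-D3(BJ)/def2-SVP in the gas phase.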